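You can read the groups at the reacting atoms straight off the drawing of `Clc1cccc([C:9]2=[CH:1][CH:3]=[CH:6][CH2:5][S:8]2)c1>>Clc1cccc([C:9](/[CH:1]=[CH:3]\[CH:6]=[CH2:5])=[S:8])c1`: C5 is a ring methylene carbon with two hydrogens, and S8, which bears no hydrogen, is joined to C9, the ring carbon that carries the chlorophenyl group. The step drawn here, read from left to right, is a six-electron ring opening of a 2H-thiopyran, in which the bond from sulfur to the saturated ring carbon breaks, to an open-chain thiocarbonyl compound with a cis middle double bond. What do you have on the left? You have a six-membered ring of one sulfur and five carbons, in the sequence S8, C9, C1, C3, C6, C5, with double bonds drawn at C1-C9 and C6-C3. The chlorine stands meta to the aryl carbon bonded to C9. And on the right? You have an open chain in which C9 carries the aryl ring, a double bond to S8 and a single bond to C1, and the carbon chain ends in a methylene group at C5. Which bond is gone? S8-C5 breaks, and no two atoms that were apart on the left are joined on the right. Where are the new double bonds? S8-C9 rises to a double bond, C3-C1 rises to a double bond, and C5-C6 rises to a double bond. What becomes of the old ones? C1-C9 drops to a single bond, and C6-C3 drops to a single bond.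
Reaction energies are differences between the reactant and the product, each at its lowest located minimum; electronic energies in the gas phase are used throughout; one set of geometries, optimised at B3LYP-D3(BJ)/def2-SVP, serves both levels. This step's reaction energy reads 15.5 kcal/mol at B3LYP/def2-SVP and 15.7 kcal/mol at B3LYP-D3(BJ)/def2-SVP: a shift of +0.2 kcal/mol. For this class (290 counted steps), the shift has a median of +2.7 kcal/mol, eight of ten from +1.4 kcal/mol to +4.0 kcal/mol; this step, one of those counted, lies under that span. Given a further step of the class, add 2.7 kcal/mol to the value at B3LYP/def2-SVP, and the result estimates its reaction energy at B3LYP-D3(BJ)/def2-SVP; the margin is 1.3 kcal/mol (how far the span above reaches from its median); the margin is on the shift between the two levels alone, not on how accurate either level is. Applied to this step, the rule turns 15.5 kcal/mol into 18.2 kcal/mol (plus 2.7 kcal/mol), against 15.7 kcal/mol at B3LYP-D3(BJ)/def2-SVP, 2.5 kcal/mol away, outside the margin.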